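In `C[SiH:7](C)[CH2:9][C:2](c1ccc(Cl)cc1)=[O:5]>>C[SiH:7](C)[O:5][C:2](c1ccc(Cl)cc1)=[CH2:9]`, which bonds do you have to make and break? Si7-O5 forms and Si7-C9 breaks. The step drawn here, read from left to right, is a 1,3-shift of a silyl group from carbon to oxygen. What is the molecule on the left? It is a ketone. C2 is the carbonyl carbon, double-bonded to O5, and it bears a benzene ring with a chlorine para to C2 on one side and the methylene carbon C9 on the other. What sits on C9? You find two hydrogens, C2 and Si7. And on Si7? You find two methyl groups, one hydrogen and C9. Now look at the right-hand side, where you have a silyl enol ether. Si7 passes from C9 to O5. Which atoms does O5 join on this side? It joins Si7 and C2. C2-O5 drops to a single bond. C9-C2 rises to a double bond, and C9 is now a terminal methylene carbon, bonded to C2 and its two hydrogens. What does C2 carry on the right? It carries O5, C9 and the chlorinated benzene ring. Only the level of the energy changes: the geometries are those of B3LYP-D3(BJ)/def2-SVP; reaction energies are differences between the reactant and the product, each at its lowest located minimum; the energies are electronic, in the gas phase. The reaction energy of this step is -6.5 kcal/mol at B3LYP-D3(BJ)/def2-SVP, -8.4 kcal/mol at ωB97M-V/def2-TZVP: the reaction energy shifts by -1.9 kcal/mol. For this class (203 counted steps), the same change of level shifts the reaction energy by -1.8 kcal/mol in the median, by -2.6 kcal/mol to -0.4 kcal/mol in eight of ten; this step, one of those counted, lies inside that span. On a further step of the class, take 1.8 kcal/mol off its reaction energy at B3LYP-D3(BJ)/def2-SVP to estimate the one at ωB97M-V/def2-TZVP; the margin is 1.4 kcal/mol, as far as that span reaches from the median; what the margin covers is the shift's spread among the counted steps, not the error of either level. This step by the rule: -6.5 kcal/mol less 1.8 kcal/mol comes to -8.3 kcal/mol; the calculation at ωB97M-V/def2-TZVP has -8.4 kcal/mol; the difference, 0.1 kcal/mol, is inside the margin.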